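Start with the drawn structure of `C[CH:6](O)[N:2]=[C:7]=[O:3]`. C6 carries four things: a methyl group, a hydroxyl group, the hydrogen H6 and the nitrogen N2. N2 is the inner end of an isocyanate group, doubly bonded to C7, and C7 is doubly bonded to the terminal oxygen O3. In the product `C[C:6](O)=[N+:2]=[C-:7][OH:3]` the former H6 sits on O3, and C6 keeps its methyl and hydroxyl groups.

Reading one drawing against the other gives the bookkeeping. C6-H6 breaks. O3-H6 forms. C7-O3 drops to a single bond, and C6-N2 rises to a double bond. The product is drawn with a positive formal charge on N2 and a negative one on C7, while the starting material is drawn with no formal charges at all. The hydrogen has to travel from C6 to O3 across N2 and C7, and at the saddle point the reacting atoms H6, C6, N2, C7 and O3 form a ring of five atoms.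

What I want from the calculation is plain. How high is the barrier for this hydrogen shift? And what does that number look like when the same structures are handed to other levels of theory?

A word on conventions comes before any number: energies are given in electronic energy at B3LYP-D3(BJ)/def2-SVP in the gas phase, unless something else is named, and a barrier is counted from the minimum at the reactant end of the path. The saddle point and the two minima were optimised there, and the other levels are single points on those structures.

For the hydrogen shift from C6 to O3, with the saddle point and the minima on both sides kept as optimised at B3LYP-D3(BJ)/def2-SVP, the barrier in electronic energy above the minimum at the reactant end of the path in the gas phase comes to 80.1 kcal/mol at B3LYP-D3(BJ)/def2-SVP, 81.3 kcal/mol at B3LYP/def2-SVP, 88.2 kcal/mol at M06-2X/def2-TZVP and 85.1 kcal/mol at ωB97M-V/def2-TZVP.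

The reaction energies are a separate matter. The geometry's own level yields a reaction energy of 45.6 kcal/mol in electronic energy between the minima at the two ends of the path at B3LYP-D3(BJ)/def2-SVP in the gas phase. Leaving out the dispersion term, one obtains a reaction energy of 45.7 kcal/mol in electronic energy between the minima at the two ends of the path at B3LYP/def2-SVP//B3LYP-D3(BJ)/def2-SVP in the gas phase. Next in the series stands a reaction energy of 45.2 kcal/mol in electronic energy between the minima at the two ends of the path at M06-2X/def2-TZVP//B3LYP-D3(BJ)/def2-SVP in the gas phase. The remaining single point returns a reaction energy of 43.1 kcal/mol in electronic energy between the minima at the two ends of the path at ωB97M-V/def2-TZVP//B3LYP-D3(BJ)/def2-SVP in the gas phase.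

Now the shifts in the barrier, each taken against the level of the geometry. As for dispersion, at B3LYP-D3(BJ)/def2-SVP, in electronic energy, the D3(BJ) dispersion term lowers the barrier, counted from the minimum at the reactant end of the path, by 1.2 kcal/mol. For the next level in the series, going from B3LYP-D3(BJ)/def2-SVP to M06-2X/def2-TZVP//B3LYP-D3(BJ)/def2-SVP, in electronic energy in the gas phase, raises the barrier, counted from the minimum at the reactant end of the path, by 8.1 kcal/mol. For the remaining one, going from B3LYP-D3(BJ)/def2-SVP to ωB97M-V/def2-TZVP//B3LYP-D3(BJ)/def2-SVP, in electronic energy in the gas phase, raises the barrier, counted from the minimum at the reactant end of the path, by 5.0 kcal/mol.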